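Let us start with what the drawing gives us. The reactant is `Cc1c[c:5]([CH3:8])[cH:2][nH]1`, a five-membered ring with one nitrogen that carries a hydrogen. C5 is a ring carbon bearing the methyl carbon C8. Its neighbour C2 carries only a hydrogen and sits next to the nitrogen. A second methyl group stands on the other carbon beside the nitrogen, away from the reacting atoms. In the product, `C[C+]1C=[C-:5][C@@H:2]([CH3:8])N1`, C2 holds both its hydrogen and the methyl group, C5 is drawn with a negative formal charge, and the far methyl-bearing carbon is drawn with a positive one.

The bookkeeping is short. C8-C2 forms. C5-C8 breaks. The three reacting atoms C5, C8 and C2 make a three-membered ring at the transition state, so the methyl carbon bridges the two ring carbons on its way across.

What would one expect from the structures alone? The forecaster reasoned that the migrating carbon has only one orbital to share between two ring carbons, so the shift should be costly. It reasoned that the ring must give up its delocalisation to take a saturated carbon at C2, and that the charge-separated product should lie high above the reactant. The forecaster expected a transition state that looks like the product, because it thought the step so strongly uphill. It expected the old bond of the methyl group to be largely gone while the new one would still be only partly made. The forecaster pictured one continuous passage through the bridged arrangement, and it expected no resting place on the way. The barrier, it argued, should be of the size that goes with breaking a strong carbon-carbon bond with little compensation.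

Now we walk the path, and we need two conventions on the board. On energies: unless something else is named, an energy here is an electronic energy at B3LYP-D3(BJ)/def2-SVP in the gas phase, and a barrier is counted from the minimum at the reactant end of the path. On bonding: bond orders are Wiberg bond orders in the IAO basis and charges are IAO charges.

We look at the top of the climb, where the methyl carbon hangs between its two partners, and the calculation gives this for the bridge: 53% into the stretch of the path in which the bonds change, the electronic energy at B3LYP-D3(BJ)/def2-SVP in the gas phase stands at 90.7 kcal/mol above the minimum at the reactant end of the path; C8-C2 is 1.82 Å long (bond order 0.57), C5-C8 is 1.93 Å long (0.44). Where does that put the saddle point within the whole change? On its position, the blind forecast that the transition state would be late does not hold: judged by how far the bond changes have come, the transition state is central. On the sequence of the two bonds, the forecast that C5-C8 would change before C8-C2 along the path stays open: the calculation does not settle it.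

How high is that top? The calculation gives a 90.7 kcal/mol barrier in electronic energy above the minimum at the reactant end of the path at B3LYP-D3(BJ)/def2-SVP in the gas phase. On the same geometries, the second method gives an 85.6 kcal/mol barrier in electronic energy above the minimum at the reactant end of the path at ωB97M-V/def2-TZVP//B3LYP-D3(BJ)/def2-SVP in the gas phase. As for the height, the blind forecast of 70.0 kcal/mol for the barrier in electronic energy above the minimum at the reactant end of the path at B3LYP-D3(BJ)/def2-SVP in the gas phase came out 20.7 kcal/mol too low.

Next we go on toward the product end and ask what is left of the old bond and where the energy stands once the methyl group has settled on C2. According to the calculation, 96% into the stretch of the path in which the bonds change, the electronic energy at B3LYP-D3(BJ)/def2-SVP in the gas phase stands at 74.8 kcal/mol above the minimum at the reactant end of the path; C8-C2 is 1.58 Å long (bond order 0.94), C5-C8 is 2.26 Å long (0.08).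

One question is still on the board: does the passage show any pause between the two ends? On the shape of the path, the blind forecast that the path would run in one stage holds: along the path the bonds change in one stage.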